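As drawn, the open reactant `[H]/[N:6]=[N:8]/[N:4]=[CH2:5]` is a chain of four heavy atoms. N6, at one end, carries a single hydrogen and is doubly bonded to N8. N8 is singly bonded to N4, and N4 is doubly bonded to the methylene carbon C5 at the other end. No further group sits on any of these atoms. The product `[N:4]1=[N:8][NH:6][CH2:5]1` is a ring of four atoms, in which C5 is a saturated methylene and N6 keeps its hydrogen. To get there, C5-N6 forms, C5-N4 drops to a single bond, N8-N4 rises to a double bond, and N8-N6 drops to a single bond. The reacting atoms themselves make up the ring of four atoms at the transition state.

From the structures alone, the forecaster reasoned that closing so small a ring with three nitrogen atoms and a double bond would give up the conjugation of the open chain. It reasoned further that both chain ends would have to turn and become pyramidal, so that the barrier should be high. The forecaster thought that the lone pair on N6 meeting the imine carbon would ease the cost somewhat. Because the forecaster assumed an energetically costly closure, it expected a transition state close to the product in character. The forecaster pictured the making of the new bond and the shift of the double bonds as passing through one saddle point, and no intermediate was expected.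

Two conventions come before the numbers. For the energies, the level is B3LYP-D3(BJ)/def2-SVP in the gas phase and the energies are given in electronic energy, unless something else is named; a barrier is counted from the minimum at the reactant end of the path. For the bonding, the bond orders are of Wiberg's kind, in the IAO basis and the charges are IAO charges.

The quantity to watch along the path is the separation of the two chain ends, C5 and N6, and the bond order between them. On the way up from the reactant end, the calculation gives the following position: at 28% of the stretch of the path in which the bonds change the electronic energy at B3LYP-D3(BJ)/def2-SVP in the gas phase is 18.9 kcal/mol above the minimum at the reactant end of the path, with C5-N6 at 2.23 Å (bond order 0.18). What to look at next is the place where the energy profile has its top, and where the two ends stand there. According to the calculation, at 62% of that stretch the energy is 35.8 kcal/mol, with C5-N6 at 1.95 Å (bond order 0.60). This point coincides with the saddle, for which the calculation finds that the transition state lies at 62% of the stretch of the path in which the bonds change. On the position of the saddle, the blind forecast that the transition state would be late does not hold: judged by how far the bond changes have come, the transition state is central.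

How high is the climb? On the geometry's own footing the calculation gives a barrier of 35.8 kcal/mol in electronic energy above the minimum at the reactant end of the path at B3LYP-D3(BJ)/def2-SVP in the gas phase. Single-point energies on the same geometries give a barrier of 34.6 kcal/mol in electronic energy above the minimum at the reactant end of the path at ωB97M-V/def2-TZVP//B3LYP-D3(BJ)/def2-SVP in the gas phase. As to the height, the blind forecast of 45.0 kcal/mol for the barrier in electronic energy above the minimum at the reactant end of the path at B3LYP-D3(BJ)/def2-SVP in the gas phase came out 9.2 kcal/mol too high. As to the form of the profile, the blind forecast that the path would run in one stage holds: the path has a single stage.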